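`C[S@@:7](=[O:6])[C@:3](C)(C=O)[CH3:8]`

Which bonds have to be made and broken among H8, O6, C8, C3 and S7 can be read from the reaction as drawn: `C[S@@:7](=[O:6])[C@:3](C)(C=O)[CH3:8]>>C[S:7][OH:6].C[C:3](C=O)=[CH2:8]`. As drawn, from left to right, this step is a sulfoxide syn elimination. The step has one reactant, `C[S@@](=O)C(C)(C)C=O`, and two products. In the reactant, S7 is drawn with a defined configuration and carries a methyl group, O6 by a double bond, and C3. C3 bears no hydrogen: its four neighbours are S7, C8, a second methyl carbon and the carbon of the formyl group. C8 is itself a methyl carbon, and H8 is one of its three hydrogens. The atoms O6, S7, C3, C8 and H8 make up one connected chain, with O6 at one end and H8 at the other. Between the two ends, H8 passes from carbon to oxygen: H8-C8 breaks and H8-O6 forms. C3-S7 breaks as well, which separates the sulfur fragment from the carbon fragment. Two bonds therefore break and one forms, while C8-C3 rises to a double bond and S7-O6 drops to a single bond. The formyl group and the methyl group on sulfur carry no labels, and none of their bonds stands among those that change. In the transition state of this step, the carbonyl of the formyl group is s-cis to the forming C8-C3 double bond. The sulfur fragment comes out as methanesulfenic acid, `C[S:7][OH:6]`, where O6 now bears the former H8 and S7 has lost its bond to carbon C3. The carbon fragment comes out as methacrolein, `[CH2:8]=[C:3](C)C=O`, with its new double bond between C3 and C8 beside the formyl group. Barriers from the reactant at its lowest located minimum, in electronic energy, in the gas phase, on geometries optimised at B3LYP-D3(BJ)/def2-SVP. The barrier of this step: 29.7 kcal/mol at M06-2X/def2-TZVP; 31.1 kcal/mol at ωB97M-V/def2-TZVP; the move, +1.4 kcal/mol. Of its class 62 steps are computed alike: for them that move has a median of +1.6 kcal/mol, and eight of ten lie between +1.2 kcal/mol and +1.8 kcal/mol: this step lies inside that span. The barrier at M06-2X/def2-TZVP with the class's median added came within 0.4 kcal/mol of the barrier at ωB97M-V/def2-TZVP in eight of ten or more of these steps: allow for as much on a next step of the class. On this step itself 29.7 kcal/mol with the median added gives 31.3 kcal/mol, 0.2 kcal/mol from the 31.1 kcal/mol at ωB97M-V/def2-TZVP: within that allowance; taken as it is, the barrier at M06-2X/def2-TZVP misses that at ωB97M-V/def2-TZVP by 1.4 kcal/mol; this step is one of the 62 steps counted.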